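`CS(=O)(=O)/[CH:4]=[CH:2]/[CH:3]=[CH2:1].C=C[CH:5]=[O:6]>>C=C[C@H:5]1[CH2:1][CH:3]=[CH:2][C@@H:4](S(C)(=O)=O)[O:6]1`

`C1CC1/[CH:4]=[CH:2]/[CH:3]=[CH2:1].C=C[CH:5]=[O:6]>>C=C[C@@H:5]1[CH2:1][CH:3]=[CH:2][C@H:4](C2CC2)[O:6]1`

Taken from left to right as drawn, the one reaction is a hetero-Diels-Alder reaction of a diene with a heterodienophile and so is the other.

One group separates the two drawings: the methylsulfonyl member has a methylsulfonyl group on C4, and the cyclopropyl member has a cyclopropyl group on that same carbon. On the left-hand side of each reaction stand two separate molecules. One is an open-chain diene, its four carbons running C1, C3, C2, C4, with C1 a bare methylene end and C4 the carbon bearing the group. The other is an aldehyde with C5 as its carbonyl carbon, O6 as its oxygen and a vinyl group on C5. On the right-hand side stands one molecule, a six-membered ring built from O6, C5, C1, C3, C2 and C4. The bond changes are the same for both members. Two bonds form that the left-hand side lacks: C1-C5 and C4-O6. C1-C3 drops to a single bond, C2-C4 drops to a single bond and C5-O6 drops to a single bond, while C3-C2 rises to a double bond. On the left-hand side the changed group sits on C4, an end of the diene and an atom whose bonds change. On the right-hand side C4 is a ring carbon bonded to O6, which puts the group directly on an atom of the new C4-O6 bond.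

A reaction energy is, for both members, the difference between the separate, relaxed molecules of the two sides, left-hand side subtracted from right-hand side; which member has the lower, that is the more negative, reaction energy is said only for differences above 1.0 kcal/mol; in the solvent model no structure is relaxed again: reactants and products stand as optimised in the gas phase; only the medium changes; the reaction energies stay electronic and at B3LYP-D3(BJ)/def2-SVP.

The methylsulfonyl member has a reaction energy of -27.1 kcal/mol in the gas phase, the cyclopropyl member one of -20.6 kcal/mol; the methylsulfonyl member's reaction energy is the lower of the two, by 6.5 kcal/mol.

In a conductor-like polarizable continuum model of toluene the methylsulfonyl member shows a reaction energy of -24.7 kcal/mol, the cyclopropyl member one of -19.0 kcal/mol; the difference comes to 5.7 kcal/mol, and the lower value belongs to the methylsulfonyl member.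

Subtracting the methylsulfonyl member's reaction energy from the cyclopropyl member's gives the energy of a formal exchange: the cyclopropyl member's reaction forwards, the methylsulfonyl member's backwards.

As the medium changes, the methylsulfonyl member's reaction energy shifts by +2.4 kcal/mol, the cyclopropyl member's by +1.6 kcal/mol; with its sign, the difference is +6.5 kcal/mol before and +5.7 kcal/mol after the change, 0.8 kcal/mol apart.

The count for this class covers 479 pairs built from 470 reactions: a reaction energy shifts by 1.1 kcal/mol in the median, a difference by 0.3 kcal/mol (sizes only); eight in ten differences change by 0.7 kcal/mol at most; a lower member can be named in the gas phase in 337 pairs: in the conductor-like model of toluene the same member is lower in 324, the other in none, and the call is too close in 13; that count includes this pair.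

If the pair is a new one of this class, the difference in the gas phase serves as the estimate in the conductor-like model of toluene, to within 0.7 kcal/mol eight times out of ten; of the 337 ranked pairs the ranking survives in 324; one reaction energy alone shifts by 1.1 kcal/mol in the median, at least double the 0.3 kcal/mol of a difference; the 0.7 kcal/mol reflects how the differences scatter, not how accurate the continuum model is.

Carried over unchanged, this pair's difference would be off by 0.8 kcal/mol, outside the 0.7 kcal/mol allowed; the ranking is the same both times: the methylsulfonyl member lies lower in the gas phase and in the conductor-like model of toluene.

How often such an estimate holds was counted on some computed cases of the class; for further cases it may hold less often.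

On the same geometries the more reliable ωB97M-V/def2-TZVP gives gas-phase reaction energies of -23.5 kcal/mol for the methylsulfonyl member and -24.0 kcal/mol for the cyclopropyl member. By those values the two reaction energies are too close to rank. In toluene, by the same solvent shifts as above, they become -21.1 kcal/mol for the methylsulfonyl member and -22.4 kcal/mol for the cyclopropyl member, so there the cyclopropyl member has the lower reaction energy, the reverse of the order found above.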